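The forecaster could see the drawn structures, the bonds that change, and the setting of the calculation. It could see no energy, no length and no bond order. The starting molecule is `CO/[C:8](C)=[N:4]\[C:6](=O)[C:7](=O)[OH:1]`, and it ends as `CO[CH:8](C)[N:4]=[C:6]=O` and `O=[C:7]=[O:1]`.

What must happen can be read off these drawings. H1 sits on O1 of the acid group. O1 is bonded to C7, C7 to C6, C6 to N4, and N4 to C8, which also carries a methoxy group and a methyl group. O1-H1 breaks, C7-C6 breaks, and C8-H1 forms. The atoms H1, O1, C7, C6, N4 and C8 close a ring of six at the transition state.

How high would the barrier be? The forecaster reasoned, mistakenly, that the methoxy group pushes electron density toward C8 and makes it able to take up a proton-like hydrogen; in fact that donation passes on to N4, and C8 is the electrophilic end of the double bond. It thought that the link between the two carbonyl carbons would be weak and that carbon dioxide would leave readily. The forecaster expected a large payoff in energy from the two cumulated products. Against this, it argued that handing a hydrogen to carbon should be harder than handing it to oxygen, and that C8 should not be strongly basic. From that balance the forecaster expected a barrier between that of an easy keto acid decarboxylation and that of a generic retro-ene reaction with a carbon acceptor.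

Where would the hydrogen stand? The forecaster expected H1 roughly midway in its transfer, somewhat closer to O1. It reasoned that the cleavage of the carbon-carbon bond would trail the motion of the hydrogen.

What would the transition state look like? The forecaster thought that the release of energy should pull the saddle point toward the reactant side, while it thought that the transfer to carbon should push it the other way. It therefore expected a central transition state.

Now the calculation, beginning with the geometry. The new bond to carbon comes out with C8-H1 measuring 1.37 Å at the transition state, on its way to C8-H1 measuring 1.11 Å at the product end of the path. The blind forecast of 1.42 Å for C8-H1 at the transition state was 0.05 Å too long, which counts as a hit.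

The bond that H1 leaves starts with O1-H1 measuring 0.98 Å at the reactant end of the path, and the saddle point has O1-H1 measuring 1.23 Å at the transition state. On this length, the forecast of 1.22 Å for O1-H1 was 0.01 Å too short, which counts as a hit.

The third bond of the ring is the one between the carbonyl carbons. The optimised structures show C7-C6 measuring 1.56 Å at the reactant end of the path and C7-C6 measuring 2.01 Å at the transition state.

Which motion carries the molecule over the saddle point? The frequency analysis yields a single imaginary frequency of 1814i cm-1. Within that mode, of the stretching of the three forming and breaking bonds in the imaginary mode, C8-H1 makes up 49%, and of the stretching of the three forming and breaking bonds in the imaginary mode, O1-H1 makes up 49%. For the remaining bond, of the stretching of the three forming and breaking bonds in the imaginary mode, C7-C6 makes up 2%.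

How far have the bonds come? A word on the measure: charges are IAO charges and bond orders are Wiberg bond orders in the IAO basis, at B3LYP-D3(BJ)/def2-SVP. By this measure C8-H1 has covered 41% of the way to its product bond order at the transition state, and O1-H1 has covered 42% of the way to its product bond order. For the carbon-carbon bond, C7-C6 has covered 58% of the way to its product bond order. By this measure, the guess that its cleavage would trail the motion of the hydrogen does not hold. Over the whole set, on average the three forming and breaking bonds stand at 47% of their change in bond order. As to the place of the saddle point on the path, the blind forecast that the transition state would be central holds: the transition state is central.

The energies remain. Their convention comes once: what follows is electronic energy at ωB97M-V/def2-TZVP on geometries from B3LYP-D3(BJ)/def2-SVP in the gas phase wherever nothing else is named, with each barrier counted from the minimum at the reactant end of the path. Between the ends of the path the calculation finds a reaction energy in electronic energy between the minima at the two ends of the path at ωB97M-V/def2-TZVP//B3LYP-D3(BJ)/def2-SVP in the gas phase that comes to -20.2 kcal/mol. The climb to the saddle point is a 63.8 kcal/mol barrier in electronic energy above the minimum at the reactant end of the path at ωB97M-V/def2-TZVP//B3LYP-D3(BJ)/def2-SVP in the gas phase. The blind forecast of 31.0 kcal/mol for the barrier in electronic energy above the minimum at the reactant end of the path at ωB97M-V/def2-TZVP//B3LYP-D3(BJ)/def2-SVP in the gas phase was 32.8 kcal/mol too low.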